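Which bonds form and which are lost when the two molecules of `C=C/[CH:8]=[N+:3](/C)[CH2-:1].N#CC[CH:9]=[CH2:6]>>C=C[C@@H:8]1[N:3](C)[CH2:1][C@H:9](CC#N)[CH2:6]1` become one? The step drawn here, read from left to right, is a 1,3-dipolar cycloaddition of an azomethine ylide to an alkene. The ring of atoms in which the bonds change has five members: C1, N3 and C8 come from the ylide `C=C/[CH:8]=[N+:3](\[CH2-:1])C`, and C6 and C9 come from the alkene `[CH2:6]=[CH:9]CC#N`. In the ylide, C1 is a methylene end with a formal negative charge, while N3 has a formal positive charge and a double bond to C8. In the alkene, C6 is the methylene end of the double bond to C9. The product side holds one neutral molecule, `C=C[C@H:8]1[CH2:6][C@@H:9](CC#N)[CH2:1][N:3]1C`, with a saturated ring containing nitrogen. Two bonds are new there: C8-C6 forms, and C1-C9 forms. Each joins a methylene end of one molecule to the substituted carbon of the other. C8-N3 drops to a single bond, and C6-C9 drops to a single bond. The reacting atoms carry three groups: a vinyl group on C8, a methyl group on N3 and a cyanomethyl group on C9. In the product ring, C6 stands between C8 and C9, and both of these carbons are drawn as stereocentres. Energies, geometries and harmonic frequencies alike come from B3LYP-D3(BJ)/def2-SVP, gas phase; in this class two molecules become one; a reaction energy here is the product side's energy less the reactant side's, taken between the separate, relaxed molecules of the two sides; each species counts as an ideal gas at 1 atm, 298.15 K. The electronic reaction energy of this step, -62.8 kcal/mol, becomes -43.5 kcal/mol in free energy: the correction amounts to +19.3 kcal/mol. Two molecules end as one, so free motion has turned into vibration: the entropy term alone comes to +15.1 kcal/mol; the remaining +4.2 kcal/mol of the correction comes from zero-point energy and thermal enthalpy. Leaving the class aside and counting all 22,021 computed steps in which two molecules become one, none larger than 28 non-hydrogen atoms, the median of the corrections is +18.1 kcal/mol and four in five fall between +16.1 kcal/mol and +19.7 kcal/mol; without a class to go by, the estimate is the electronic reaction energy plus 18.1 kcal/mol, give or take 2.0 kcal/mol. The margin is too narrow for some kinds of joining, though, whose correction is only about 15 kcal/mol. The 449 steps counted for this class have their median correction at +18.7 kcal/mol, and four in five of the corrections lie between +17.6 kcal/mol and +19.7 kcal/mol; this step lies inside that range. The class's rule gives a further step's reaction energy in free energy as its electronic reaction energy plus 18.7 kcal/mol, give or take 1.1 kcal/mol (how far that range reaches from its median); it is the correction's spread that the margin measures: how accurate the reaction energy is at this level is another matter. The coarser rule, worked on this step, gives -44.7 kcal/mol where the calculation has -43.5 kcal/mol: 1.2 kcal/mol apart, inside the coarser rule's margin of 2.0 kcal/mol. By the class's rule the estimate is -62.8 kcal/mol plus 18.7 kcal/mol, or -44.1 kcal/mol: a gap of 0.6 kcal/mol to the computed -43.5 kcal/mol, inside that rule's margin of 1.1 kcal/mol; on this step the class's rule is the closer of the two. B3LYP-D3(BJ)/def2-SVP puts this step's electronic reaction energy too high: on the same geometries ωB97M-V/def2-TZVP gives -70.7 kcal/mol.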